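The bonds to make can be read off the drawing `COC(=O)[N:7]=[N+:2]=[N-:8].N#Cc1cccc([C:6]#[CH:3])c1>>COC(=O)[n:7]1[n:2][n:8][cH:3][c:6]1-c1cccc(C#N)c1`: N7-C6 and N8-C3. And what has to be broken? No atom pair on the left comes apart. C6-C3 is a triple bond on the left and a ring bond on the right, and N7-N2 and N2-N8 are double bonds on the left and ring bonds on the right. Now follow the substituents: the ester group stays on N7, the ring with the cyano group stays on C6, and C3 keeps its hydrogen. The product carries a five-membered ring. The step drawn here, read from left to right, is a 1,3-dipolar cycloaddition of an azide to an alkyne.

How high is the climb to the saddle point? And when somebody quotes you the barrier of this step, is that one number or several? You need a convention before you can answer. Here it is: unless the sentence names something else, read every energy as electronic energy at ωB97M-V/def2-TZVP on geometries from B3LYP-D3(BJ)/def2-SVP in the gas phase and every barrier as measured from the separated molecules.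

So how high? The calculation finds a barrier of 21.0 kcal/mol in electronic energy above the separated molecules at ωB97M-V/def2-TZVP//B3LYP-D3(BJ)/def2-SVP in the gas phase.

Now keep the geometries and change the level. What does the same saddle point look like then? The barrier in electronic energy above the separated molecules in the gas phase, always with the saddle point and the minima on both sides as optimised at B3LYP-D3(BJ)/def2-SVP, comes to 13.1 kcal/mol at B3LYP-D3(BJ)/def2-SVP, 11.6 kcal/mol at B3LYP-D3(BJ)/6-31G(d), 17.7 kcal/mol at B3LYP-D3(BJ)/def2-TZVP, 17.3 kcal/mol at PBE0-D3(BJ)/def2-TZVP and 21.0 kcal/mol at ωB97M-V/def2-TZVP.

Take each change on its own and watch the sign. In electronic energy in the gas phase, the change from B3LYP-D3(BJ)/def2-SVP to B3LYP-D3(BJ)/6-31G(d)//B3LYP-D3(BJ)/def2-SVP lowers the barrier, counted from the separated molecules, by 1.5 kcal/mol. Next, in electronic energy in the gas phase, the change from B3LYP-D3(BJ)/def2-SVP to B3LYP-D3(BJ)/def2-TZVP//B3LYP-D3(BJ)/def2-SVP raises the barrier, counted from the separated molecules, by 4.6 kcal/mol. And with the other functional, in electronic energy in the gas phase, the change from B3LYP-D3(BJ)/def2-SVP to PBE0-D3(BJ)/def2-TZVP//B3LYP-D3(BJ)/def2-SVP raises the barrier, counted from the separated molecules, by 4.2 kcal/mol.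

What happens once you surround the molecules with a continuum? Four cases are on the board. In the first, the barrier, counted from the separated molecules, rises by 2.3 kcal/mol on the way from the gas phase into a conductor-like polarizable continuum model of acetonitrile, at B3LYP-D3(BJ)/def2-SVP, in electronic energy. In the second, the barrier, counted from the separated molecules, rises by 1.2 kcal/mol on the way from the gas phase into the SMD (solvation model based on density) continuum model of acetonitrile, at B3LYP-D3(BJ)/def2-SVP, in electronic energy. Turn to the other solvent, and the barrier, counted from the separated molecules, rises by 1.3 kcal/mol on the way from the gas phase into a conductor-like polarizable continuum model of toluene, at B3LYP-D3(BJ)/def2-SVP, in electronic energy. In the fourth case, the barrier, counted from the separated molecules, moves by 0.3 kcal/mol on the way from the gas phase into the SMD (solvation model based on density) continuum model of toluene, at B3LYP-D3(BJ)/def2-SVP, in electronic energy: the two values count as about the same.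

Where does the step lead? The path shows a reaction energy of -54.3 kcal/mol in electronic energy between the minima at the two ends of the path at B3LYP-D3(BJ)/def2-SVP in the gas phase. The step has a reaction energy of -56.3 kcal/mol in electronic energy between the minima at the two ends of the path at ωB97M-V/def2-TZVP//B3LYP-D3(BJ)/def2-SVP in the gas phase.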